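Let us put the step up on the board and look at it for a moment: `COC[C:9]1=[CH:2][C:1](=O)[C@@H:4]1Cl>>COC/[C:9]([CH:2]=[C:1]=O)=[CH:4]/Cl`. The forecaster reasoned at once that the two pi systems would shift in concert with the loss of the one sigma bond.

As drawn, from left to right, this step is an electrocyclic ring opening of a cyclobutenone to a vinylketene.

Let us read the drawing together and take that thought up again in a moment. On the left we count four ring atoms: C1, C2, C9 and C4. C1 carries the carbonyl oxygen, C4 carries the chlorine and one hydrogen, and C9 carries the methoxymethyl group. C9 and C2 share the ring double bond. On the right the ring is gone, and C1 is the central carbon of a ketene. We can write the bookkeeping straight from the two sides. C1-C4 breaks. C1-C2 rises to a double bond, C9-C4 rises to a double bond, and C2-C9 drops to a single bond.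

Now back to the forecaster, who has only this drawing to go on. The forecaster reasoned that the conjugated vinylketene on the right should make the product side the favourable one. The forecaster argued that the carbonyl at C1 should make this ring easier to open than a simple cyclobutene, because the breaking bond could donate into the carbonyl pi system. The forecaster mistakenly took the chlorine on C4 to swing outward during the stretch of C1-C4, and expected that rotation to ease the climb somewhat; in the drawn product the chlorine is cis to C2, so it swings inward. The methoxymethyl group on C9 was expected to be a spectator that would alter the barrier slightly. The forecaster inferred a number for the barrier with a small allowance for the chlorine. The forecaster pictured C1-C4 at the transition state as stretched but clearly still there, and it guessed a length to go with that. Since the bond breaking and the pi reorganisation should run about evenly and the step should release energy, the transition state should lie near the middle of the path.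

Now we turn to the calculation. How high is the climb? The level is ωB97M-V/def2-TZVP//B3LYP-D3(BJ)/def2-SVP in the gas phase and the energies are given in electronic energy, unless something else is named; a barrier is counted from the reactant at its lowest located minimum. On the board goes a 34.2 kcal/mol barrier in electronic energy above the reactant at its lowest located minimum at ωB97M-V/def2-TZVP//B3LYP-D3(BJ)/def2-SVP in the gas phase. The blind forecast of 27.0 kcal/mol for the barrier in electronic energy above the reactant at its lowest located minimum at ωB97M-V/def2-TZVP//B3LYP-D3(BJ)/def2-SVP in the gas phase was 7.2 kcal/mol too low. Beside it we note a reaction energy in electronic energy between the separate, relaxed molecules of the two sides at ωB97M-V/def2-TZVP//B3LYP-D3(BJ)/def2-SVP in the gas phase that comes to -4.9 kcal/mol.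

Next we ask what kind of point we are standing on. The saddle point has a single imaginary frequency of 586i cm-1. The bond that breaks is the one to watch. Here we write C1-C4 measuring 1.57 Å at the reactant end of the path and C1-C4 measuring 2.15 Å at the transition state. The forecast of 2.10 Å for C1-C4 was 0.05 Å too short, which counts as a hit.

Now let us look at the electrons, starting with the two atoms of that bond. Charges are IAO charges and bond orders are Wiberg bond orders in the IAO basis, at B3LYP-D3(BJ)/def2-SVP. We write down C1 with a charge of 0.37 e at the reactant end of the path and C4 with a charge of -0.15 e. Next to them go C1 with a charge of 0.42 e at the transition state and C4 with a charge of -0.27 e.

And the bond orders? For the breaking bond we find a bond order of 0.39 for C1-C4. The three other bonds stand with a bond order of 1.33 for C1-C2, a bond order of 1.30 for C9-C4 and a bond order of 1.40 for C2-C9. How far along is the break? C1-C4 has made 60% of its change in bond order. The blind forecast that the transition state would be central holds: this is a central transition state.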